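`[CH2:8]=[S+:9][O-:5].O=C/[CH:7]=[CH:6]/c1ccco1`

The bonds to be made are C8-C7 and O5-C6, between the two partners of this reaction: `[CH2:8]=[S+:9][O-:5].O=C/[CH:7]=[CH:6]/c1ccco1>>O=C[C@H:7]1[CH2:8][S:9][O:5][C@@H:6]1c1ccco1`. The step drawn here, read from left to right, is a 1,3-dipolar cycloaddition of a sulfine (a thiocarbonyl oxide) to an alkene. The sulfine `[CH2:8]=[S+:9][O-:5]` offers three reacting atoms in a row: the methylene end C8, doubly bonded to S9, and O5, singly bonded to S9. S9 bears the formal positive charge and O5 the formal negative charge. The alkene partner `O=C/[CH:7]=[CH:6]/c1ccco1` has C7 doubly bonded to C6. C7 bears a formyl group and a hydrogen; C6 bears a hydrogen and a furan ring, attached through the ring carbon next to the ring oxygen. The formyl group and the furan ring stand trans across C7-C6 as drawn. C8 becomes bonded to C7, and O5 to C6, while C8-S9 drops to a single bond and C7-C6 drops to a single bond. At the saddle point the reacting atoms form a ring of five atoms; the shape is exo, with the formyl group as reference group, and s-trans. The product `O=C[C@H:7]1[CH2:8][S:9][O:5][C@@H:6]1c1ccco1` holds a new ring of five atoms, in which S9, now without formal charge, stands between C8 and O5, and C7 and C6 are stereocentres as drawn. The two barriers told here count from the separated molecules; in this class two molecules meet at the saddle point; all at B3LYP-D3(BJ)/def2-SVP, geometries and harmonic frequencies too, as ideal gases at 298.15 K and 1 atm each. To the electronic barrier are added the changes in zero-point energy and thermal enthalpy and the entropy term, which is minus the temperature times the change in entropy. The electronic barrier of this step, 8.6 kcal/mol, becomes 22.2 kcal/mol in free energy: the correction amounts to +13.6 kcal/mol. At the saddle point the two partners travel and tumble as one body; the free motion that is lost shows in the entropy term, +12.9 kcal/mol by itself. Over 491 counted steps of the class: a median correction of +14.9 kcal/mol, +14.0 kcal/mol to +15.8 kcal/mol for four in five; this step's correction lies under that range. With only the electronic barrier of a further step in hand: add 14.9 kcal/mol, keep 0.9 kcal/mol as margin; at least four of five counted steps lay inside. Checked on this step itself: 23.5 kcal/mol from the rule, 22.2 kcal/mol from the calculation, a distance of 1.3 kcal/mol, outside the margin. A basis as small as def2-SVP describes oxidised sulfur poorly. B3LYP-D3(BJ)/def2-SVP puts this step's electronic barrier too low: on the same geometries ωB97M-V/def2-TZVP gives 19.5 kcal/mol.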